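A: Start with the drawing: `C[C:3](=[CH2:2])[N-:8][N+:9]#[C:4]C(F)F>>C[C:3]1=[N:8][N:9]=[C:4](C(F)F)[CH2:2]1`. C4 carries a difluoromethyl group, C3 carries a methyl group, and C2 is a methylene end with no substituent.

B: And what links those atoms in the reactant?

A: C2 is double-bonded to C3, C3 is bound to N8, N8 to N9, and N9 to C4. A formal minus charge sits on N8 and a formal plus charge on N9. C2 and C4 are the two ends of that chain.

B: What does the product look like?

A: The product `CC1=NN=C(C(F)F)C1` holds a five-membered ring as drawn.

B: Which bonds have to change to get there?

A: C4-C2 forms. C3-C2 drops to a single bond, C4-N9 drops from a triple to a double bond, and N8-C3 rises to a double bond.

A: As drawn, from left to right, this step is a 1,5-electrocyclisation of an N-vinyl nitrile imine.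

A: For everything that comes next, the charges are IAO charges and the bond orders are of Wiberg's kind, in the IAO basis, at B3LYP-D3(BJ)/def2-SVP.

B: Then several things are open. How long is C4-C2 at the transition state, and how far has it come? Where does that point lie between the two ends? Does C4 or C2 change its charge on the way there? How high is the climb, and where does the step end?

A: Take the new bond to begin with. The saddle point has C4-C2 at 2.42 Å at the transition state and a C4-C2 bond order of 0.31. For comparison, the ring in the optimised product has C4-C2 at 1.50 Å at the product end of the path.

B: How far along is that?

A: C4-C2 has made 25% of its change in bond order at the transition state, and the transition state is early.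

B: Does the path pause anywhere on the way?

A: The path runs in one stage.

B: What about the bonds along the chain at that same point?

A: Near the methylene end, the saddle point has a C3-C2 bond order of 1.56 at the transition state and an N8-C3 bond order of 1.27. At N9, it has an N8-N9 bond order of 1.41 and a C4-N9 bond order of 1.99.

B: Now the charges on the two ends of the new bond.

A: The calculation has C4 with a charge of -0.09 e at the reactant end of the path and C4 with a charge of -0.01 e at the transition state. The methylene end has C2 with a charge of -0.34 e at the reactant end of the path and C2 with a charge of -0.35 e at the transition state.

B: How high is the climb?

A: The setting, unless another is named: electronic energy, ωB97X-D/def2-TZVP//B3LYP-D3(BJ)/def2-SVP, the gas phase, with a barrier measured from the minimum at the reactant end of the path. The ring closure comes with a 15.7 kcal/mol barrier in electronic energy above the minimum at the reactant end of the path at ωB97X-D/def2-TZVP//B3LYP-D3(BJ)/def2-SVP in the gas phase.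

B: What happens to it with a continuum around the molecule?

A: At B3LYP-D3(BJ)/def2-SVP, in electronic energy, the SMD (solvation model based on density) continuum model of acetonitrile in place of the gas phase moves the barrier, counted from the reactant at its lowest located minimum, by 0.3 kcal/mol: the two values count as about the same. At B3LYP-D3(BJ)/def2-SVP, in electronic energy, the SMD (solvation model based on density) continuum model of toluene in place of the gas phase moves the barrier, counted from the reactant at its lowest located minimum, by 0.3 kcal/mol: the two values count as about the same.

B: And where does the step end?

A: The ring closes with a reaction energy that comes to -52.7 kcal/mol in electronic energy between the minima at the two ends of the path at ωB97X-D/def2-TZVP//B3LYP-D3(BJ)/def2-SVP in the gas phase.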